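Groups on and next to the reacting atoms come first, as drawn in `O=[S:6]1(=O)[CH2:3][CH:9]=[CH:10][CH:8]=[C:5](Cl)[CH2:4]1>>O=[S:6]=O.Cl[C:5](/[CH:8]=[CH:10]\[CH:9]=[CH2:3])=[CH2:4]`. S6 carries two oxygens, each doubly bonded, and its two ring neighbours are the methylene carbons C3 and C4. Neither methylene carbon bears anything beyond its two hydrogens, S6 and one further ring carbon. For C3 that further carbon is C9, an alkene carbon with one hydrogen. For C4 it is C5, an alkene carbon that bears the chlorine. Chlorine is the one substituent on the carbon framework, and it stands next to C4, one bond away from a reacting carbon. On the C3 side the neighbouring carbon has a hydrogen in that place, so the two sides of S6 differ as drawn.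

The ring of `O=[S:6]1(=O)[CH2:3][CH:9]=[CH:10][CH:8]=[C:5](Cl)[CH2:4]1` has seven atoms, one sulfur and six carbons. Going round from S6, the order is C3, C9, C10, C8, C5, C4, and back to S6. The ring double bonds are C9-C10 and C8-C5, joined by the single bond C10-C8.

As drawn, from left to right, this step is a cheletropic loss of sulfur dioxide from a 2,7-dihydrothiepine 1,1-dioxide to a hexa-1,3,5-triene whose middle double bond is cis along the chain.

Now the bonds, in my own reading of the drawing. Two bonds break, C3-S6 and C4-S6, and both of them are bonds to the same sulfur. That sulfur departs with its two oxygens as `O=S=O`. No bond forms between atoms that were apart in the reactant. What remains is the open carbon chain `[CH2:3]=[CH:9]/[CH:10]=[CH:8]\[C:5](=[CH2:4])Cl`, which runs C3, C9, C10, C8, C5, C4, with a methylene end at each terminus.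

The drawn bond pattern along that chain swaps over. C3-C9 rises to a double bond. C10-C8 rises to a double bond. C5-C4 rises to a double bond. C9-C10 drops to a single bond. C8-C5 drops to a single bond. The chlorine stays on C5 throughout, and in the product C5 is the inner carbon of the double bond that ends in the methylene carbon C4.

Questions for later me: how high is the saddle point, how far have the two breaking bonds come there, and where does this step stand among its like?

Counted from the minimum at the reactant end of the path, the energies are electronic, at B3LYP-D3(BJ)/def2-SVP in the gas phase; how far a bond has come is measured by the share made of its change in Wiberg bond order from end to end of the path. The step has a barrier of 19.6 kcal/mol and a reaction energy of +11.0 kcal/mol. The saddle point in numbers: C3-S6 2.52 Å (bond order 0.20) and C4-S6 2.21 Å (bond order 0.36). At the saddle point the two breaking bonds have come 63% of their way on the mean; its class, 106 steps computed alike, has a median of 64%, with eight of ten from 59% to 67%: this step lies inside that span. These steps split at their median reaction energy, +12.3 kcal/mol: the less uphill half has its saddle points at a median of 63%, the other half at 65%: 2 points apart, the less uphill half the less far along, but step by step the tie is weak (a correlation of +0.47 between reaction energy and progress; under +0.50): in this class the two halves do not part clearly; this step is of the less uphill half. Three classes, computed alike and ordered by their median reaction energies, each with that median and, behind it, the median of how far the bonds have come at its saddle points: 127 steps of the kind a 1,2-shift of hydrogen in a singlet carbene: -55.2 kcal/mol, 48%; 168 steps of the kind a [3,3]-sigmatropic rearrangement of an allylic cyanate or thiocyanate to an isocyanate or isothiocyanate: -29.7 kcal/mol, 38%; this step's own class, 106 steps: +12.3 kcal/mol, 64%. Within 5 points of the median of this step's class: there lie eight of ten or more of its steps, and so much a next step of the class has to allow for. On the same geometries the more reliable ωB97M-V/def2-TZVP gives this step a barrier of 36.2 kcal/mol and a reaction energy of +21.3 kcal/mol. At ωB97M-V/def2-TZVP the median reaction energy for this step's class would be about +22 kcal/mol in place of +12.3 kcal/mol.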